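Notes to self on the rearrangement of `COc1cccc([C@H:7]([C:9]#[CH:2])[O:1][CH:5]=[CH2:4])c1` into `COc1cccc([CH:7]=[C:9]=[CH:2][CH2:4][CH:5]=[O:1])c1`.

Start with what hangs on the reacting atoms. C7 is the crowded junction of the molecule: it carries the methoxy-substituted aryl ring, the alkyne carbon C9, the ether oxygen O1 and one hydrogen. C9 is triply bonded to C2, which is a terminal alkyne carbon with a hydrogen. On the other side, O1 is bonded to C5 of a vinyl group, and C5 is doubly bonded to the terminal methylene C4. The methoxy group is on the aryl ring, away from all six labelled atoms.

Reading across to the product: C4-C2 forms, O1-C7 breaks. C5-O1 rises to a double bond, giving the aldehyde. C7-C9 rises to a double bond. C4-C5 drops to a single bond. C9-C2 goes from triple to double as drawn, so C7, C9 and C2 end up as an allene attached to the aryl ring. At the saddle point the reacting atoms form a ring of six atoms: O1, C5, C4, C2, C9, C7.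

The saddle point and the minima on both sides were optimised at B3LYP-D3(BJ)/def2-SVP; the other levels are single points on those structures. Questions to keep open: how high is the barrier at the geometry's own level, and what do the other two levels make of it? Which way, and by how much, does each differ?

Convention: what follows is electronic energy at B3LYP-D3(BJ)/def2-SVP in the gas phase wherever nothing else is named, with each barrier counted from the reactant at its lowest located minimum.

For the barriers, with the saddle point and the minima on both sides kept as optimised at B3LYP-D3(BJ)/def2-SVP, the barrier in electronic energy above the reactant at its lowest located minimum in the gas phase comes to 23.7 kcal/mol at B3LYP-D3(BJ)/def2-SVP, 21.9 kcal/mol at B3LYP-D3(BJ)/def2-TZVP and 29.9 kcal/mol at ωB97X-D/def2-TZVP.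

The reaction energies come next, in the same order of levels. The geometry's own level has a reaction energy of -29.5 kcal/mol in electronic energy between the separate, relaxed molecules of the two sides at B3LYP-D3(BJ)/def2-SVP in the gas phase. Next comes a reaction energy of -28.4 kcal/mol in electronic energy between the separate, relaxed molecules of the two sides at B3LYP-D3(BJ)/def2-TZVP//B3LYP-D3(BJ)/def2-SVP in the gas phase. The third level yields a reaction energy of -27.7 kcal/mol in electronic energy between the separate, relaxed molecules of the two sides at ωB97X-D/def2-TZVP//B3LYP-D3(BJ)/def2-SVP in the gas phase.

Now the shifts in the barrier. In electronic energy in the gas phase, the change from B3LYP-D3(BJ)/def2-SVP to B3LYP-D3(BJ)/def2-TZVP//B3LYP-D3(BJ)/def2-SVP lowers the barrier, counted from the reactant at its lowest located minimum, by 1.8 kcal/mol. In electronic energy in the gas phase, the change from B3LYP-D3(BJ)/def2-SVP to ωB97X-D/def2-TZVP//B3LYP-D3(BJ)/def2-SVP raises the barrier, counted from the reactant at its lowest located minimum, by 6.2 kcal/mol.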